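Here is the molecule, drawn whole: `[c:6]12c(nc(c[cH:2]2)O)cc[n:8][c:10]1-[n:4]1[c:1](cn[c:7]1[CH3:9])[N+:3](=[O:5])[O-]`. Begin at the hydroxyl group on the outer pyridine ring, on the carbon bonded to that ring's nitrogen. Walk round the ring to C6, passing the carbon that holds H2, and cross into the inner pyridine ring, which shares its fusion bond with the outer ring. C6 leads straight to C10, and C10 is bonded to N8 as well. From C10 the single bond N4-C10 reaches the imidazole ring, and this bond is the moving part.

The step is a rotation around the bond between two aromatic rings, by way of the flat form. Look now at what flanks that bond, on both rings. Of the four atoms beside the axis, C1 bears a nitro group, C7 bears a methyl group, N8 is bare and C6 belongs to a fused ring. H9 is a hydrogen of the group on C7, and O5 is an oxygen on N3, which hangs from C1. The neural network potential OrbMol v2 provided the energies and geometries.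

The drawing leaves several things open. How far must the ring planes come together at the top of the crossing? Does the bond between the rings stretch on the way? Which edge gets the tighter squeeze as the rings pass each other? Does the group on C1 stay put? What does the crossing cost, and do the two ends differ?

Take the shape first. In the flat form C7 lines up with N8, and C1 with C6. At the transition state the angle between the two ring planes comes to 19°; it is about 75° in the form it leaves and about 75° in the form it reaches. The torsion C7-N4-C10-C6 measures -171° at the saddle point. N4-C10 stands at 1.46 Å in the transition structure, against 1.44 Å in the form it leaves and 1.44 Å in the form it reaches. The angle N4-C10-N8 passes from 116° through 111° in the transition state to 116°.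

Now the edges, one at a time. On the edge where C7 faces N8, the closest contact at the transition state is H9···N8 at 2.52 Å. On the edge where C1 faces C6, the closest contact at the transition state is O5···H2 at 1.97 Å. A turn about C1-N3 comes with the motion.

Then the energies. Energies are gas-phase electronic energy, measured from the first minimum, save where noted. The crossing takes a barrier of 24.8 kcal/mol in electronic energy. One initial conformer lies behind the barrier. The same crossing carries a free energy barrier of 26.0 kcal/mol at 298 K (Grimme's treatment of low modes). A second flat form, C7 beside C6, was left out. The end lies at 0.0 kcal/mol in electronic energy against the start, which counts as level. In free energy at 298 K, the end minus the start is 0.1 kcal/mol. The potential imitates ωB97M-V in def2-TZVPD.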